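The ring of atoms in which the bonds change is the ring on the left of this scheme: `CCC[C:2]1=[CH:4][CH2:7][O:8][S@@:9](=O)[CH2:6]1>>CCC[C:2]([CH:4]=[CH2:7])=[CH2:6].O=[S:9]=[O:8]`. As drawn, from left to right, this step is a retro-hetero-Diels-Alder loss of sulfur dioxide from a sultine to a diene. I start by walking round that ring, beginning at the carbon with the side chain. C2 is joined by a double bond to C4, C4 by a single bond to C7, C7 to O8, O8 to S9, S9 to C6, and C6 back to C2. That makes six ring atoms as drawn: four carbons, one oxygen and one sulfur. C2 carries a propyl chain and has no hydrogen. C4 is the other alkene carbon and carries one hydrogen. C6 and C7 are both methylene carbons: C6 sits between C2 and the sulfur, and C7 sits between C4 and the ring oxygen. S9 also bears a second oxygen outside the ring, drawn with a double bond, and the drawing gives S9 a defined configuration. That outer oxygen stays on sulfur through the whole step.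

Now the bookkeeping, read straight from the two sides of the scheme. Two bonds break, both of them ring bonds: C6-S9, the carbon-sulfur bond, and C7-O8, the carbon-oxygen bond. Those two cuts split the ring into a four-carbon piece and a piece holding sulfur and its two oxygens. The electrons have to be reshuffled within each piece. In the carbon piece, C6-C2 rises to a double bond and C4-C7 rises to a double bond, while C2-C4 drops to a single bond. In the sulfur piece, O8-S9 rises to a double bond. Every bond that gains order links two atoms already bonded in the ring, so nothing new is joined here.

What comes off is sulfur dioxide, `O=[S:9]=[O:8]`, with O8 as one of its oxygens. What stays behind is the open-chain diene `[CH2:7]=[CH:4][C:2](=[CH2:6])CCC`, a four-carbon chain with methylene ends at C6 and C7 and the propyl chain still on C2, one of its two inner carbons. At the transition state the reacting atoms form a ring of six atoms, and its shape is exo.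

Energies are electronic, at B3LYP-D3(BJ)/def2-SVP in the gas phase, counted from the minimum at the reactant end of the path; how far a bond has come means the share made of its change in Wiberg bond order between the path's two ends. The step has a barrier of 17.4 kcal/mol and a reaction energy of +7.3 kcal/mol. At the saddle point C6-S9 measures 2.27 Å (bond order 0.43) and C7-O8 measures 2.00 Å (bond order 0.38). On the mean the two breaking bonds have come 55% of their way at the saddle point; the 276 steps of its class computed alike show a median of 55%, eight of ten between 53% and 57%: this step lies inside that span. These steps split at their median reaction energy, +7.3 kcal/mol: the less uphill half has its saddle points at a median of 54%, the other half at 56%: in this class the bonds have come less far at the saddle points of the less uphill steps; this step is of the less uphill half. Its class beside two others computed alike, in the order of their median reaction energies; each gives that median and the median of how far the bonds have come at the saddle points: a 1,3-dipolar cycloaddition of a carbonyl oxide to an alkene, 105 steps: -52.4 kcal/mol, 21%; a 1,3-dipolar cycloaddition of a nitrile sulfide to a carbonyl group, 66 steps: -23.5 kcal/mol, 32%; this step's class, 276 steps: +7.3 kcal/mol, 55%. Within 2 points of the median of this step's class: there lie eight of ten or more of its steps, and so much a next step of the class has to allow for; less far the less uphill that next step is. At the more reliable ωB97M-V/def2-TZVP the median reaction energy for the 1,3-dipolar cycloaddition of a nitrile sulfide to a carbonyl group would be about -36 kcal/mol in place of -23.5 kcal/mol.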